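The bonds to be made and broken in this step are read from its labelled reaction: `FC(F)(F)c1cccc([C:5]2=[CH:8][CH2:7][S:2][CH:6]=[CH:3]2)c1>>FC(F)(F)c1cccc(/[C:5]([CH:8]=[CH2:7])=[CH:3]/[CH:6]=[S:2])c1`. As drawn, from left to right, this step is a six-electron ring opening of a 2H-thiopyran, in which the bond from sulfur to the saturated ring carbon breaks, to an open-chain thiocarbonyl compound with a cis middle double bond. One sigma bond breaks, S2-C7, and no two atoms that stand apart in the reactant are joined in the product. The reactant is a six-membered ring of five carbon atoms and one sulfur atom, and it holds two carbon-carbon double bonds, C8-C5 and C3-C6, with C7 as its methylene carbon. The product is an open chain of the same six atoms, with a methylene end at C7 and a thiocarbonyl end at S2. At the sulfur end, S2-C6 rises to a double bond. At the methylene end, C7-C8 rises to a double bond. In the middle of the chain, C5-C3 rises to a double bond. C8-C5 drops to a single bond, and C3-C6 drops to a single bond; these two link the three double bonds of the product in a row. C5 is the one ring carbon with a substituent other than hydrogen: a phenyl ring with a trifluoromethyl group in the meta position. In the product, this aryl group stands on the middle double bond, at C5. At the breaking bond, C7 carries two hydrogen atoms and S2 carries none. C6, C3 and C8 each bear one hydrogen atom. The class is one in which one molecule becomes another; each reaction energy is the difference between the reactant and the product, each at its lowest located minimum: what the product side has, less what the reactant side has; the geometries, the harmonic frequencies and the energies all come from one level, B3LYP-D3(BJ)/def2-SVP in the gas phase; each species counts as an ideal gas at 1 atm, 298.15 K. A correction of -2.4 kcal/mol leads from this step's reaction energy of 14.8 kcal/mol in electronic energy to 12.4 kcal/mol in free energy. The correction splits into -0.3 kcal/mol from zero-point energy and thermal enthalpy and -2.1 kcal/mol from the entropy term. Across all classes, over 14,077 computed steps in which one molecule becomes another (none larger than 26 non-hydrogen atoms), 0.0 kcal/mol is the median correction, and from -1.7 kcal/mol to +2.8 kcal/mol lie four in five; for a step whose class is not counted, that gives: the electronic reaction energy as it stands, margin 2.8 kcal/mol. Counting this class alone, 290 steps give a median correction of -2.8 kcal/mol, four in five between -3.5 kcal/mol and -2.0 kcal/mol; this step lies inside that range. The class's rule gives a further step's reaction energy in free energy as its electronic reaction energy less 2.8 kcal/mol, give or take 0.8 kcal/mol, as far as that range reaches from the median; the margins told here describe the correction's spread, not the reaction energy's accuracy. Worked on this step, the rule by the count of molecules keeps 14.8 kcal/mol; computed: 12.4 kcal/mol; 2.4 kcal/mol apart, inside the count's margin of 2.8 kcal/mol. With the class's median instead, 14.8 kcal/mol less 2.8 kcal/mol makes 12.0 kcal/mol, 0.4 kcal/mol away from the computed 12.4 kcal/mol, inside the class's margin of 0.8 kcal/mol; here the class's rule comes nearer.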